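`C/[N+:8]([CH2-:9])=[CH:6]/[C:3](C)=O.OC[C:1]#[CH:7]>>C[N:8]1[CH2:9][CH:7]=[C:1](CO)[C@@H:6]1[C:3](C)=O` is the hydroxymethyl member and `C/[N+:8]([CH2-:9])=[CH:6]/[C:3](C)=O.CS[C:1]#[CH:7]>>CS[C:1]1=[CH:7][CH2:9][N:8](C)[C@@H:6]1[C:3](C)=O` is the methylthio member. The two reactions shown share their class: either one, taken from left to right as drawn, is a 1,3-dipolar cycloaddition of an azomethine ylide to an alkyne.

The single change is on C1 of the alkyne: a hydroxymethyl group in the hydroxymethyl member, a methylthio group in the methylthio member. On the left-hand side of each reaction stand two molecules. One is the azomethine ylide, the same in both members, with a methyl group on N8, a methylene end at C9 and an acetyl group on C6. The other is a terminal alkyne, with C1 triple-bonded to C7. The right-hand side is one molecule, a five-membered ring of N8, C9, C7, C1 and C6. For both members, it has two bonds that the left-hand side lacks: C6-C1 and C9-C7. C1-C7, a triple bond on the left, is a double bond in the ring. The double bond between carbon and nitrogen in the ylide is a single bond in the ring, and the formal charges on N8 and C9 are gone. The changed group sits on C1 on both sides, directly on an atom whose bonds change. In the hydroxymethyl member a carbon links the oxygen to C1; in the methylthio member the sulfur itself is bonded to C1.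

Right-hand side less left-hand side, taken between the separate, relaxed molecules of the two sides: that is either member's reaction energy; the same structures, those optimised at B3LYP-D3(BJ)/def2-SVP, are used at both levels; the four reaction energies are electronic energies, computed for the gas phase; reaction energies are ranked with their signs, the more negative being the lower, and not ranked at 1.0 kcal/mol or less apart. At B3LYP-D3(BJ)/def2-SVP, -74.8 kcal/mol is computed as the reaction energy of the hydroxymethyl member, -71.6 kcal/mol as that of the methylthio member, so that the hydroxymethyl member lies 3.2 kcal/mol lower. At B3LYP-D3(BJ)/def2-TZVP the reaction energy of the hydroxymethyl member is -65.3 kcal/mol and that of the methylthio member -63.0 kcal/mol; the difference comes to 2.3 kcal/mol, and the lower value belongs to the hydroxymethyl member. The difference, the methylthio member's reaction energy less the hydroxymethyl member's, is itself a reaction energy: that of a formal exchange, the methylthio member's reaction run forwards and the hydroxymethyl member's run backwards. Putting B3LYP-D3(BJ)/def2-TZVP in place of B3LYP-D3(BJ)/def2-SVP shifts the hydroxymethyl member's reaction energy by +9.5 kcal/mol and the methylthio member's by +8.6 kcal/mol; the difference between the two changes by 0.9 kcal/mol, from +3.2 kcal/mol to +2.3 kcal/mol. From 374 reactions of this class 545 pairs were formed and counted: the median shift of a reaction energy is 7.3 kcal/mol in size, the median change of a difference 0.5 kcal/mol; eight in ten differences change by 0.9 kcal/mol or less; a lower member can be named at B3LYP-D3(BJ)/def2-SVP in 468 pairs: at B3LYP-D3(BJ)/def2-TZVP the same member is lower in 448, the other in none, and the call is too close in 20; that count includes this pair. Looking ahead to the next pair of this class, no correction is applied: the difference at B3LYP-D3(BJ)/def2-SVP is taken over at B3LYP-D3(BJ)/def2-TZVP, and eight times out of ten that misses by 0.9 kcal/mol or less; the lower member stays the lower in 448 of 468 pairs that can be ranked; for a single reaction energy the median shift is 7.3 kcal/mol, two times the difference's 0.5 kcal/mol or more; the accuracy of either level is not what these counts test. The rule, applied to this pair, misses by 0.9 kcal/mol, within the 0.9 kcal/mol allowed; the hydroxymethyl member stays the lower member, at B3LYP-D3(BJ)/def2-SVP and at B3LYP-D3(BJ)/def2-TZVP.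

How often such an estimate holds was counted on some computed cases of the class; for further cases it may hold less often.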